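The forecaster could see the two drawn structures, the list of bonds that change, and the method to be used. It could see no energy, no distance and no geometry of the saddle point. The reactant is `[H]/N=[CH:4]/[C:8](=O)[CH:5]=[CH2:1]`, an open chain in which the carbonyl carbon C8 carries the imine carbon C4 on one side and the vinyl group, C5 and C1, on the other. The product is `[H]/N=[CH:4]/[CH:5]1[C:8](=O)[CH2:1]1`, a three-membered ring of C5, C8 and C1 with the carbonyl oxygen on C8 and the imine group now on C5. Between the two pictures C8-C1 forms, C4-C5 forms and C8-C4 breaks. The drawn double bond C5-C1 drops to a single bond. The four reacting atoms make a ring of four at the saddle point.

The forecaster reasoned that nothing in the structure would make this step easy. It argued that breaking a carbon-carbon single bond at a carbonyl carbon should cost a great deal, and that the conjugation of the chain would be given up. It thought that the small carbonyl-bearing ring should lie well above the open chain in energy. The imine group and the carbonyl oxygen might soften the cost, the forecaster judged, but it expected a very high barrier all the same. From the costly product the forecaster inferred that the transition state should look like the product. It pictured the ring as almost closed at C8-C1. It expected C4 to be approaching C5 at a distance clearly beyond that of a normal single bond.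

Now the geometry at the saddle point, where the calculation gives C8-C1 at 2.53 Å and C4-C5 at 1.70 Å and C8-C4 at 2.07 Å at the transition state. To judge how far each bond has changed one needs bond orders: the charges are IAO charges and the bond orders are of Wiberg's kind, in the IAO basis, at B3LYP-D3(BJ)/def2-SVP on the data set's geometries. The calculation gives a bond order of 0.19 for C8-C1 at the transition state, a bond order of 0.61 for C4-C5 and a bond order of 0.29 for C8-C4. For the former double bond it gives a bond order of 1.22 for C5-C1. On the ring-closing bond and the breaking bond: C8-C1 has made 16% of its change in bond order, and C8-C4 has made 71% of its change in bond order. On the migrating group's new bond: C4-C5 has made 60% of its change in bond order. C4-C5 is further along than C8-C1 at the transition state. As an overall figure, on average the three forming and breaking bonds stand at 49% of their change in bond order at the transition state.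

What does this cost? On the convention: energies are given in electronic energy at B3LYP-D3/TZVP in the gas phase, unless something else is named, and a barrier is counted from the reactant as the data set optimised it on its own. The RGD1 data set gives the energies, at B3LYP-D3/TZVP; ours, on the set's geometries, are the bond orders and charges, at B3LYP-D3(BJ)/def2-SVP; the set assigned the saddle point to this reaction with a trained classifier, and it reports no path followed from it at a DFT level. The calculation gives a barrier of 82.9 kcal/mol in electronic energy at B3LYP-D3/TZVP in the gas phase (above the reactant as the data set optimised it on its own). Between the two sides it gives a reaction energy of 21.8 kcal/mol in electronic energy at B3LYP-D3/TZVP in the gas phase (between the molecules of the two sides, each as the data set optimised it on its own). For the way back it gives a reverse barrier in electronic energy at B3LYP-D3/TZVP in the gas phase (above the product as the data set optimised it on its own) that comes to 61.1 kcal/mol.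

That leaves the verdicts, item by item. On the barrier: the blind forecast of 62.0 kcal/mol for the barrier in electronic energy at B3LYP-D3/TZVP in the gas phase (above the reactant as the data set optimised it on its own) was 20.9 kcal/mol too low. On the character of the saddle point: the blind forecast that the transition state would be late does not hold: this is a central transition state. On the ring-closing distance: the blind forecast of 1.85 Å for C8-C1 at the transition state was 0.68 Å too short. On the distance of the migrating carbon to its new neighbour: the forecast of 2.05 Å for C4-C5 was 0.35 Å too long.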